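Which bonds change in the step `CC[C:1](=[O:7])/[C:8](OC(C)=O)=[C:4](/C)[O:5][C:2](C)=O>>CC/[C:1]([O:7][C:2](C)=O)=[C:8](\OC(C)=O)[C:4](C)=[O:5]`, and what barrier does that step carry?

O7-C2 has to be made and O5-C2 has to be broken. As drawn, from left to right, this step is a 1,5-shift of an acyl group between the two oxygens of an enol ester of a 1,3-dicarbonyl compound.

In the reactant, C1 is a ketone carbon: it bears an ethyl group, a double bond to O7 and a single bond to C8. C8 is an alkene carbon, doubly bonded to C4, and it carries an acetoxy group of its own, which stands on C8 on both sides of the arrow. C4, the other alkene carbon, bears a methyl group and O5. O5 is the enol oxygen, and it holds the acetyl group through C2; C2 bears a methyl group and a carbonyl oxygen, and it keeps both throughout. The five atoms O7, C1, C8, C4 and O5 make an open chain, with C2 bound at the O5 end and O7 at the other end as a carbonyl oxygen.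

When O7-C2 forms and O5-C2 breaks, the four bonds of the chain change their order in the same step: C1-C8 rises to a double bond, C8-C4 drops to a single bond, O7-C1 drops to a single bond, and C4-O5 rises to a double bond. In the product, C1 is the enol carbon, bearing the ethyl group and the acetylated O7, and C4 is the ketone carbon, bearing the methyl group and O5.

Electronic energies in the gas phase, barriers from the reactant at its lowest located minimum; both levels on geometries from B3LYP-D3(BJ)/def2-SVP. 13.6 kcal/mol at B3LYP-D3(BJ)/def2-SVP, 15.8 kcal/mol at ωB97M-V/def2-TZVP: this step's barrier moves by +2.2 kcal/mol between the two. For that change the class's median is +1.8 kcal/mol over 160 steps computed alike; eight of ten lie between +1.0 kcal/mol and +2.9 kcal/mol; this step lies inside that span. A next step of this class computed alike: its barrier at B3LYP-D3(BJ)/def2-SVP plus the class's median, give or take 1.1 kcal/mol, is what to expect at ωB97M-V/def2-TZVP: it held in eight of ten or more of these steps. This step's own sum, 15.4 kcal/mol, misses its barrier at ωB97M-V/def2-TZVP by 0.4 kcal/mol: within the allowance.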